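The groups on the reacting atoms can be read straight off the drawing: `Br/[CH:1]=[CH:8]/[CH:4]=[CH2:7].O=C1CCC[C:5](Cl)=[CH:9]1>>O=C1CCC[C@:5]2(Cl)[CH2:7][CH:4]=[CH:8][C@H:1](Br)[C@H:9]12`. Bromine sits on C1, at one end of the four-carbon chain, and the other end, C7, is a bare methylene. In the ring partner, chlorine sits on C5, which also holds a ring methylene, and C9 stands right beside the ketone carbon. The step drawn here, read from left to right, is a Diels-Alder reaction. C7-C5 and C1-C9 form; C7-C4, C8-C1 and C5-C9 each drop to a single bond, and C4-C8 rises to a double bond. The reacting atoms form a ring of six atoms at the transition state, which is endo.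

The forecaster reasoned that the ketone beside the double bond would make the addition easier than with a plain alkene. The forecaster judged that bromine would neither help nor hurt the diene much. The forecaster expected C5 to resist becoming a fully substituted centre. Closing a second ring onto the ketone ring should cost energy as well. The forecaster therefore expected a barrier above that of a simple diene with a ketone partner of this type. The forecaster reasoned that trading two pi bonds for two sigma bonds would be strongly downhill, and that the lost conjugation of the ketone and the new chlorine-bearing carbon would take some of that back.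

From here on, energies are given in electronic energy at ωB97M-V/def2-TZVP//B3LYP-D3(BJ)/def2-SVP in the gas phase and a barrier is counted from the separated molecules, unless something else is named. The climb to the saddle point comes out as a barrier of 25.9 kcal/mol in electronic energy above the separated molecules at ωB97M-V/def2-TZVP//B3LYP-D3(BJ)/def2-SVP in the gas phase. The blind forecast of 22.0 kcal/mol for the barrier in electronic energy above the separated molecules at ωB97M-V/def2-TZVP//B3LYP-D3(BJ)/def2-SVP in the gas phase turned out 3.9 kcal/mol too low.

Next comes a barrier of 27.5 kcal/mol in electronic energy with zero-point energy above the separated molecules at ωB97M-V/def2-TZVP//B3LYP-D3(BJ)/def2-SVP in the gas phase. After it stands a barrier of 26.7 kcal/mol in enthalpy above the separated molecules at ωB97M-V/def2-TZVP//B3LYP-D3(BJ)/def2-SVP in the gas phase. The free energy of activation is the free-energy gap between the saddle point and the separated molecules at a stated temperature and standard state. For this step the calculation has a barrier of 41.5 kcal/mol in free energy (harmonic, 1 atm) above the separated molecules at ωB97M-V/def2-TZVP//B3LYP-D3(BJ)/def2-SVP in the gas phase. Treating the low modes differently gives a barrier of 42.1 kcal/mol in free energy (low modes after Grimme, 1 atm) above the separated molecules at ωB97M-V/def2-TZVP//B3LYP-D3(BJ)/def2-SVP in the gas phase. The other standard state brings a barrier of 39.6 kcal/mol in free energy (harmonic, 1 M) above the separated molecules at ωB97M-V/def2-TZVP//B3LYP-D3(BJ)/def2-SVP in the gas phase. With both changes the figure is a barrier of 40.2 kcal/mol in free energy (low modes after Grimme, 1 M) above the separated molecules at ωB97M-V/def2-TZVP//B3LYP-D3(BJ)/def2-SVP in the gas phase. At B3LYP-D3(BJ)/def2-SVP in the gas phase, free energy (harmonic, 1 atm) in place of electronic energy raises the barrier, counted from the separated molecules, by 15.6 kcal/mol.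

The same structures can also be scored by other methods. One set of structures, the saddle point and the minima on both sides as optimised at B3LYP-D3(BJ)/def2-SVP, gives a barrier in electronic energy above the separated molecules in the gas phase of 18.0 kcal/mol at B3LYP-D3(BJ)/def2-SVP, 22.8 kcal/mol at B3LYP-D3(BJ)/def2-TZVP, 25.8 kcal/mol at M06-2X/def2-TZVP, 23.1 kcal/mol at ωB97X-D/def2-SVP and 25.9 kcal/mol at ωB97M-V/def2-TZVP. Changing the basis set alone, from B3LYP-D3(BJ)/def2-SVP to B3LYP-D3(BJ)/def2-TZVP//B3LYP-D3(BJ)/def2-SVP the barrier, counted from the separated molecules, rises by 4.8 kcal/mol; both barriers are in electronic energy in the gas phase. Changing the functional alone, from B3LYP-D3(BJ)/def2-SVP to ωB97X-D/def2-SVP//B3LYP-D3(BJ)/def2-SVP the barrier, counted from the separated molecules, rises by 5.1 kcal/mol; both barriers are in electronic energy in the gas phase. Changing both, from B3LYP-D3(BJ)/def2-SVP to M06-2X/def2-TZVP//B3LYP-D3(BJ)/def2-SVP the barrier, counted from the separated molecules, rises by 7.8 kcal/mol; both barriers are in electronic energy in the gas phase.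

The path closes with a reaction energy of -30.8 kcal/mol in electronic energy between the minima at the two ends of the path at ωB97M-V/def2-TZVP//B3LYP-D3(BJ)/def2-SVP in the gas phase. Another figure is a reaction energy of -25.9 kcal/mol in electronic energy between the minima at the two ends of the path at B3LYP-D3(BJ)/def2-SVP in the gas phase. The last figure is a reaction energy of -38.1 kcal/mol in electronic energy between the separate, relaxed molecules of the two sides at ωB97M-V/def2-TZVP//B3LYP-D3(BJ)/def2-SVP in the gas phase. The blind forecast of -30.0 kcal/mol for the reaction energy in electronic energy between the separate, relaxed molecules of the two sides at ωB97M-V/def2-TZVP//B3LYP-D3(BJ)/def2-SVP in the gas phase turned out 8.1 kcal/mol too high.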